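`N=[C:9]=[CH2:2].C/C=[CH:7]/[NH2:3]`

Notes to self on the double hydrogen transfer. At the saddle point the reacting atoms form a ring of six: C9, H7, C7, N3, H3, C2. That is the whole scene of the step, and everything else on the two molecules only looks on.

The partners are `N=[C:9]=[CH2:2]` and `C/C=[CH:7]/[NH2:3]`. Reading the drawn structures: the second molecule carries H7 on C7 and H3 on N3, two neighbouring atoms. The other molecule takes both hydrogens across its C2-C9 unit. C9-H7 forms and C2-H3 forms. H7-C7 breaks and H3-N3 breaks. N3-C7 rises to a double bond, and C2-C9 drops to a single bond. The products are `[H]/N=[CH:9]\[CH3:2]` and `CC=[C:7]=[NH:3]`. So two hydrogens are handed over in the same step, and one cumulated system is traded for another, now on the other carbon skeleton.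

Bookkeeping on the energies, to keep myself honest later: barriers are counted from the separated molecules; unless something else is named they are given in electronic energy, in the gas phase, at B3LYP-D3(BJ)/def2-SVP. The saddle point and the minima on both sides were optimised at that level; the other three levels are single points on those structures.

Questions I want answered here. How high is the barrier at the geometry's own level? What does each of the other levels do to it, and by how much? What does the reaction energy come out as across the four?

Shifts first, in the order of the names. For the version that differs only in name by the added correction, set against B3LYP-D3(BJ)/def2-SVP, B3LYP/def2-SVP//B3LYP-D3(BJ)/def2-SVP raises the barrier, counted from the separated molecules, by 4.6 kcal/mol, both in electronic energy in the gas phase. Next level on my list: set against B3LYP-D3(BJ)/def2-SVP, M06-2X/def2-TZVP//B3LYP-D3(BJ)/def2-SVP raises the barrier, counted from the separated molecules, by 10.6 kcal/mol, both in electronic energy in the gas phase. And the remaining one: set against B3LYP-D3(BJ)/def2-SVP, ωB97M-V/def2-TZVP//B3LYP-D3(BJ)/def2-SVP raises the barrier, counted from the separated molecules, by 10.4 kcal/mol, both in electronic energy in the gas phase.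

Now the barriers themselves, same order: keeping the structures of the saddle point and of the minima on both sides as B3LYP-D3(BJ)/def2-SVP gave them, the barrier in electronic energy above the separated molecules in the gas phase is 48.2 kcal/mol at B3LYP-D3(BJ)/def2-SVP, 52.8 kcal/mol at B3LYP/def2-SVP, 58.8 kcal/mol at M06-2X/def2-TZVP and 58.7 kcal/mol at ωB97M-V/def2-TZVP.

Reaction energies get their own paragraph. The geometry's own level yields a reaction energy of -0.9 kcal/mol in electronic energy between the separate, relaxed molecules of the two sides at B3LYP-D3(BJ)/def2-SVP in the gas phase. The second entry is a reaction energy of -1.0 kcal/mol in electronic energy between the separate, relaxed molecules of the two sides at B3LYP/def2-SVP//B3LYP-D3(BJ)/def2-SVP in the gas phase. Third comes a reaction energy of -0.7 kcal/mol in electronic energy between the separate, relaxed molecules of the two sides at M06-2X/def2-TZVP//B3LYP-D3(BJ)/def2-SVP in the gas phase. To close the set, the calculation finds a reaction energy of -1.4 kcal/mol in electronic energy between the separate, relaxed molecules of the two sides at ωB97M-V/def2-TZVP//B3LYP-D3(BJ)/def2-SVP in the gas phase.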